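What has to happen to the bonds in this step: `c1cc([C@@H]2CC(NC=C2C(=O)N(C[CH:2]=[CH2:5])c2c(Br)cc(c(OC)[c:3]2)OC)=O)cc(F)c1>>O=C(C1=CNC(C[C@H]1c1cc(ccc1)F)=O)N1C[C@@H:2]([CH2:5])[c:3]2c1c(cc(OC)c2OC)Br`?

C2-C3 forms, and C5-C2 becomes single. Those are the bonds we will watch. Now look at what sits around each reacting atom. C3 is the ring carbon that carries the radical, and it stands between the ring carbon bearing the nitrogen and a ring carbon bearing a methoxy group. C2 carries one hydrogen and is bonded to C5 and to the methylene group on that same nitrogen, which also bears a carbonyl group. C5 is the terminal carbon of the allyl group. The nitrogen links the two partners of the new bond within one molecule, so a ring closes. In the product, C5 is a methylene radical outside the new ring.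

As drawn, the step is a five-membered ring closure by an aryl radical onto an allyl group.

Two questions about geometry come next. How far apart are C2 and C3 in the transition state, and how much has C5-C2 stretched there? The optimised reactant has C5-C2 of length 1.32 Å at the reactant end. The transition state has C2-C3 of length 2.26 Å at the saddle, together with C5-C2 of length 1.35 Å at the saddle point. The product has C2-C3 of length 1.52 Å at the path's product end, beside C5-C2 of length 1.48 Å in the path's last minimum.

Now for the energy: how large is the barrier?

Both energies and geometries were taken from OrbMol v2, which is a neural network potential.

Here gas-phase electronic energy is meant, counted from the starting minimum.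

The calculation yields a barrier of 4.7 kcal/mol. And where does the step finish? Next comes a reaction energy of -32.1 kcal/mol, between the path's two minima. A single starting conformer lies behind the barrier. The potential was trained to match ωB97M-V in def2-TZVPD.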